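Which bonds change in `FC(F)(F)c1cccc([CH2:1][C:5][Cl:7])c1>>FC(F)(F)c1cccc(/[CH:1]=[CH:5]\[Cl:7])c1`, and how far is the barrier of this step corrected? On the left of the arrow, the benzene ring and two hydrogens, one of them H1, are bonded to C1, and Cl7 is bonded to C5, the atom next to C1. The trifluoromethyl group stands on the ring, meta to the ring carbon that holds C1. As drawn, from left to right, this step is a 1,2-shift of hydrogen in a singlet carbene.

The reactant is a carbene with C5 as its carbene carbon: C5 has two bonds as drawn, one to C1 and one to Cl7, and it bears no hydrogen. C1 has four single bonds, to the ring, to C5, to H1 and to the second hydrogen. The ring has six carbons and two substituents, and the trifluoromethyl group holds three fluorines on one carbon. Neither structure carries a formal charge. H1 and C5 are both bonded to C1 in the reactant, and H1 is the atom that changes its partner. The H1-C1 bond breaks and H1-C5 forms, in the same step. Cl7 stays on C5 on both sides of the arrow, and the bond between them is drawn single on both sides. The ring, the trifluoromethyl group and the second hydrogen on C1 stay where they are as drawn. C1-C5 rises to a double bond, and that bond is what is new in the product, `FC(F)(F)c1cccc(/[CH:1]=[CH:5]\[Cl:7])c1`, an isomer of the reactant. C1 now bears the ring and one hydrogen, C5 bears the former H1 and Cl7, and the ring and Cl7 stand on the same side of the double bond as drawn.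

B3LYP-D3(BJ)/def2-SVP, gas phase, for energies, geometries and harmonic frequencies alike; in this class one molecule passes through the saddle point, and both barriers count from the reactant at its lowest located minimum. Zero-point energy is what a molecule's vibrations keep at absolute zero; a barrier takes in its change from starting point to saddle point. A correction of -1.6 kcal/mol leads from 10.2 kcal/mol in electronic energy to 8.6 kcal/mol with zero-point energy. 117 reactions of the class are counted: their median correction is -2.0 kcal/mol, and four of five run from -2.6 kcal/mol to -1.6 kcal/mol. What to try on a further reaction of the class: take off 2.0 kcal/mol, allow a margin of 0.6 kcal/mol; at least four cases in five stayed inside that. What the median correction gives here, 8.2 kcal/mol, misses the computed 8.6 kcal/mol by 0.4 kcal/mol: inside the margin.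

How often such an estimate holds was counted on some computed cases of the class; for further cases it may hold less often.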